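`C/[N:3]=[CH:5]/[CH:9]=[C:7](/c1cccc([N+](=O)[O-])c1)[CH3:2]>>C[NH:3]/[CH:5]=[CH:9]\[C:7](c1cccc([N+](=O)[O-])c1)=[CH2:2]`

`C/[N:3]=[CH:5]/[CH:9]=[C:7](/c1cccc(Cl)c1)[CH3:2]>>C[NH:3]/[CH:5]=[CH:9]\[C:7](c1cccc(Cl)c1)=[CH2:2]`

As drawn, from left to right, either reaction is a [1,5] sigmatropic shift of hydrogen from a methyl group, cis to the imine carbon and facing the lone pair of nitrogen, to the nitrogen of a 1-azadiene, giving a dienamine.

The single change between the two structures is one substituent on the benzene ring: the 3-nitrophenyl member carries a nitro group where the 3-chlorophenyl member carries a chlorine atom. Everything else in the two molecules is drawn alike. Each reactant is an open chain of five atoms, C2, C7, C9, C5 and N3. N3 bears a methyl group and is double-bonded to C5, C5 is singly bonded to C9, and C9 is double-bonded to C7. C7 bears the substituted benzene ring and the methyl carbon C2, which holds H2, the hydrogen that moves. In both reactions H2-C2 breaks and H2-N3 forms, joining the two ends of the chain. In the same step C5-N3 drops to a single bond, C9-C5 rises to a double bond, C7-C9 drops to a single bond, and C2-C7 rises to a double bond. The ring is attached at C7, a chain atom next to C2. The varied substituent lies further off, at the meta position of that ring, counted from the ring carbon bonded to C7, and its own atoms take no part in the bond changes. Each product is a dienamine in which N3 bears the former H2 and the methyl group, and C2 is a methylene end on C7.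

The numbers compared are electronic energies at B3LYP-D3(BJ)/def2-SVP; either member's barrier starts from the reactant at its lowest located minimum; which barrier is the lower is said only for gaps over 1.0 kcal/mol; the geometries come from the gas phase for both media. For the 3-nitrophenyl member the barrier in the gas phase is 24.2 kcal/mol, for the 3-chlorophenyl member it is 25.4 kcal/mol; the 3-nitrophenyl member's is the lower by 1.2 kcal/mol. In a conductor-like polarizable continuum model of acetonitrile the calculation gives 24.7 kcal/mol for the 3-nitrophenyl member and 26.8 kcal/mol for the 3-chlorophenyl member; the 3-nitrophenyl member's is the lower by 2.1 kcal/mol. The change from the gas phase to the conductor-like model of acetonitrile moves the 3-nitrophenyl member's barrier by +0.5 kcal/mol and the 3-chlorophenyl member's by +1.4 kcal/mol; the 3-chlorophenyl member's barrier less the 3-nitrophenyl member's makes a gap of +1.2 kcal/mol before the change and of +2.1 kcal/mol after, a move of 0.9 kcal/mol. Across 163 counted pairs of 135 reactions in this class, a barrier's move has a median size of 0.5 kcal/mol, a gap's move one of 0.4 kcal/mol, and eight of ten gaps move by no more than 1.0 kcal/mol; of the 91 pairs whose gap is called in the gas phase, the order in the conductor-like model of acetonitrile is the same in 85, the reverse in none and too close to call in 6; the class's count takes in this pair too. For a further pair of this class, carry the gap over from the gas phase to the conductor-like model of acetonitrile unchanged and allow 1.0 kcal/mol, which covers eight cases of ten; the barriers themselves move somewhat further: 0.5 kcal/mol in the median against 0.4 kcal/mol, less than twice as far; these numbers are on the change of medium alone, not on how true the continuum model is. Worked on this pair: a move of 0.9 kcal/mol, within the allowance of 1.0 kcal/mol; and the order stands: the lower barrier is the 3-nitrophenyl member's in the gas phase and in the conductor-like model of acetonitrile.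

How often such an estimate holds was counted on some computed cases of the class; for further cases it may hold less often.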